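`COC(=O)[C:7]1=[C:8](C(F)F)[C@@H:2]2[CH:6]=[CH:5][C@H:9]1[CH2:11][CH2:1]2`

The ester group sits on C7 and the difluoromethyl group on C8, and those two carbons share a double bond in the ring. C8 is bonded to the bridgehead C2, and C7 to the bridgehead C9, so each group stands right next to a bridgehead. I watch those two bridgeheads. Each holds one end of the two-carbon bridge, C1 on C2 and C11 on C9. They are also linked through the other double bond, with C6 on C2 and C5 on C9.

Here is the step as drawn: `COC(=O)[C:7]1=[C:8](C(F)F)[C@@H:2]2[CH:6]=[CH:5][C@H:9]1[CH2:11][CH2:1]2>>COC(=O)[c:7]1[c:8](C(F)F)[cH:2][cH:6][cH:5][cH:9]1.[CH2:11]=[CH2:1]`.

The step drawn here, read from left to right, is a retro-Diels-Alder loss of an alkene from a bicyclooctadiene to an arene.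

Two bonds break, C2-C1 and C9-C11. The two-carbon bridge leaves as ethylene. What stays behind is a six-membered ring, the arene of the product, with the ester and the difluoromethyl group on neighbouring carbons.

How high is the saddle point between these two ends? When a colleague quotes me that barrier, which number is being quoted? Where does the count start, and where does the step end up?

For the numbers, the level is ωB97M-V/def2-TZVP//B3LYP-D3(BJ)/def2-SVP in the gas phase and the energies are given in electronic energy, unless something else is named; a barrier is counted from the reactant at its lowest located minimum. On that basis the climb comes out as a 36.4 kcal/mol barrier in electronic energy above the reactant at its lowest located minimum at ωB97M-V/def2-TZVP//B3LYP-D3(BJ)/def2-SVP in the gas phase.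

Zero-point energy is the vibrational energy that a molecule keeps even in its lowest state. Put that in and the step shows a 33.6 kcal/mol barrier in electronic energy with zero-point energy above the reactant at its lowest located minimum at ωB97M-V/def2-TZVP//B3LYP-D3(BJ)/def2-SVP in the gas phase. Seen as a shift, going from electronic energy to electronic energy with zero-point energy at B3LYP-D3(BJ)/def2-SVP in the gas phase lowers the barrier, counted from the reactant at its lowest located minimum, by 2.8 kcal/mol.

Next comes enthalpy, with a 34.0 kcal/mol barrier in enthalpy above the reactant at its lowest located minimum at ωB97M-V/def2-TZVP//B3LYP-D3(BJ)/def2-SVP in the gas phase. Free energy then gives a 32.8 kcal/mol barrier in free energy (harmonic, 1 atm) above the reactant at its lowest located minimum at ωB97M-V/def2-TZVP//B3LYP-D3(BJ)/def2-SVP in the gas phase. Seen as a shift again, going from electronic energy to free energy (harmonic, 1 atm) at B3LYP-D3(BJ)/def2-SVP in the gas phase lowers the barrier, counted from the reactant at its lowest located minimum, by 3.6 kcal/mol. One more change of treatment, this time of the low modes, leaves us with a 33.2 kcal/mol barrier in free energy (low modes after Grimme, 1 atm) above the reactant at its lowest located minimum at ωB97M-V/def2-TZVP//B3LYP-D3(BJ)/def2-SVP in the gas phase.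

Last comes the standard state. The harmonic treatment now reads as a 32.8 kcal/mol barrier in free energy (harmonic, 1 M) above the reactant at its lowest located minimum at ωB97M-V/def2-TZVP//B3LYP-D3(BJ)/def2-SVP in the gas phase. The treatment of the low modes gives a 33.2 kcal/mol barrier in free energy (low modes after Grimme, 1 M) above the reactant at its lowest located minimum at ωB97M-V/def2-TZVP//B3LYP-D3(BJ)/def2-SVP in the gas phase.

Now the starting point. This is one molecule falling apart, with no partners to bring together. The path itself offers a starting point of its own, and it carries a 36.4 kcal/mol barrier in electronic energy above the minimum at the reactant end of the path at ωB97M-V/def2-TZVP//B3LYP-D3(BJ)/def2-SVP in the gas phase.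

What remains is where the step leads, with ethylene gone and the arene made.

The step has a 2.3 kcal/mol reaction energy in electronic energy between the minima at the two ends of the path at ωB97M-V/def2-TZVP//B3LYP-D3(BJ)/def2-SVP in the gas phase.

The calculation also has a -3.2 kcal/mol reaction energy in electronic energy between the minima at the two ends of the path at B3LYP-D3(BJ)/def2-SVP in the gas phase.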